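In `C=[C:9](C)[C:5](=[O:7])[NH:4]N>>[O+:7]#[C-:5].C=[C:9](C)[NH:4]N`, the reacting atoms sit in and beside the hydrazide group of one molecule: the carbonyl carbon C5 bears the oxygen O7, the nitrogen N4 and the alkene carbon C9. What changes in this step is this: a carbon-nitrogen bond forms, a carbon-carbon bond breaks, a carbon-nitrogen bond breaks and a carbon-oxygen double bond becomes a triple bond; the class of this step holds steps that start from one molecule, taken from a public data set and computed anew, that share one pattern of such changes with it. Of a structure only the changing bonds, and which of them have an atom in common, decide on membership; 10 non-hydrogen atoms is the largest member's size. The reactant is an open-chain acyl hydrazide. C9 is the substituted end of a carbon-carbon double bond; besides C5, it bears a methyl group and, through that double bond, a methylene end. N4 bears one hydrogen and a terminal amino group. O7 is the sole oxygen of the molecule and is bonded to C5 alone. Four bonds among these atoms change. N4-C9 forms, a new bond between the nitrogen and the alkene carbon. C5-C9 breaks and N4-C5 breaks, which leaves O7 as the sole bonded neighbour of C5. C5-O7 rises to a triple bond. At the saddle point, N4, C5 and C9 form a ring of three atoms, and O7 lies outside it. Two molecules result. One is carbon monoxide, drawn with a negative formal charge on C5 and a positive one on O7. The other is a hydrazine in which N4 bears C9 directly. B3LYP-D3(BJ)/def2-SVP, gas phase, for energies, geometries and harmonic frequencies alike; in this class one molecule passes through the saddle point, and both barriers count from the minimum at the reactant end of the path. The energy that vibrations keep at absolute zero, the zero-point energy, differs between starting point and saddle point: that difference is added to the electronic barrier. -3.3 kcal/mol: that is the correction of this step, whose barrier is 89.7 kcal/mol in electronic energy and 86.4 kcal/mol with zero-point energy. -3.0 kcal/mol is the median correction over 61 of the class's steps, and -3.6 kcal/mol to -2.3 kcal/mol holds four in five of them; the step told here lies inside that range. A margin of 0.7 kcal/mol around the electronic barrier less 3.0 kcal/mol took in at least four in five of these steps: keep it for a further step. Here: 86.7 kcal/mol with the median correction, 86.4 kcal/mol by the calculation: 0.3 kcal/mol apart, inside the margin.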